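`C[N:1]1[C@H]2[C@H]3C[C@@H]1[C@H:7]32`

N1 carries a methyl group and two ring carbons; C7 carries H7 and three ring carbons. The step as drawn: `C[N:1]1[C@H]2[C@H]3C[C@@H]1[C@H:7]32>>C[NH+:1]1[C@H]2[C@H]3C[C@@H]1[C-:7]32`. A class here gathers steps in which the same bonds change; in this step a hydrogen-nitrogen bond forms and a carbon-hydrogen bond breaks; its fellow members are steps that start from one molecule, from two public data sets, recomputed here. Of a structure only the changing bonds, and which of them have an atom in common, decide on membership; 9 non-hydrogen atoms is the largest member's size. The reactant is a neutral tertiary amine built on a tricyclic cage of six ring atoms, five carbons and N1. The two ring carbons on N1 are both bonded to C7 as well, and these four atoms make up a four-membered ring with N1 and C7 at opposite corners. One of those two carbons is bonded to the third ring carbon on C7, closing a three-membered ring. The other reaches that same third carbon through a methylene group, the one methylene in the cage, closing a second four-membered ring. H7 passes from carbon to nitrogen: C7-H7 breaks and N1-H7 forms, between two atoms with no bond of their own. In the product N1 has four bonds, H7 the new one, and a formal positive charge; C7 has three bonds, all to ring carbons, and a formal negative charge. The geometries come from B3LYP-D3(BJ)/def2-SVP; the barriers, electronic energies in the gas phase, count from the minimum at the reactant end of the path. This step's barrier is 92.4 kcal/mol at M06-2X/def2-TZVP and 92.9 kcal/mol at ωB97M-V/def2-TZVP: it moves by +0.5 kcal/mol. For that change the class's median is -1.2 kcal/mol over 223 steps computed alike; eight of ten lie between -2.5 kcal/mol and 0.0 kcal/mol; this step lies over the upper end of that span. Here the allowance outweighs the class's median move, -1.2 kcal/mol; for a next step computed alike expect the barrier at ωB97M-V/def2-TZVP within 1.3 kcal/mol of its barrier at M06-2X/def2-TZVP plus the class's median: eight of ten or more of the counted steps lay inside. With nothing added this step's barriers at M06-2X/def2-TZVP and at ωB97M-V/def2-TZVP lie 0.5 kcal/mol apart; once the median is added the distance is 1.7 kcal/mol (the sum: 91.2 kcal/mol): outside the allowance; for this one step adding the median widens the miss. The 223 steps counted include this step.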